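The question is which bonds change in the step `C/[N:2]=[C:8](\C)[CH:3]=[C:9]=O>>C[N:2]1[C:9](=O)[CH:3]=[C:8]1C` and how far its barrier is corrected. The steps classed with this one are steps that start from one molecule, taken from a public data set and computed anew; they share one pattern of bonds with it: a carbon-nitrogen bond forms, a carbon-carbon single bond becomes a double bond, a carbon-carbon double bond becomes a single bond and a carbon-nitrogen double bond becomes a single bond. For the class it counts which bonds change and which of them share an atom, nothing else in the molecule; no member has more than 9 non-hydrogen atoms.

The reactant is one open chain that holds an imine and a ketene group. N2 carries a methyl group and stands in a double bond to C8. C8 carries a second methyl group and a single bond to C3, and C3 bears one hydrogen. The chain ends in the ketene group: C3 is doubly bonded to C9, and C9 is doubly bonded to oxygen. The reacting atoms N2 and C9 thus stand at the two ends of the stretch N2, C8, C3, C9. The new bond N2-C9 forms between the imine nitrogen and the ketene carbon that bears oxygen. In the same step, C3-C9 drops to a single bond, C8-C3 rises to a double bond, and C8-N2 drops to a single bond. The product is a four-membered cyclic amide: N2 now bears its methyl group and two ring carbons, C9 is the carbonyl carbon of the ring, and the ring's one double bond joins C3, with its hydrogen, to C8, with its methyl group.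

The two barriers told here count from the minimum at the reactant end of the path; in this class one molecule passes through the saddle point; all at B3LYP-D3(BJ)/def2-SVP in the gas phase, the geometries and harmonic frequencies too. The zero-point energy is the vibrational energy left at absolute zero; the saddle point's share less the starting point's is added to the electronic barrier. A correction of -0.4 kcal/mol leads from this step's barrier of 13.5 kcal/mol in electronic energy to 13.1 kcal/mol with zero-point energy. -1.3 kcal/mol is the median correction over 212 of the class's steps, and -2.0 kcal/mol to -0.8 kcal/mol holds four in five of them; the step told here lies over that range. On a further step of the class take 1.3 kcal/mol off the electronic barrier and keep a margin of 0.7 kcal/mol: that held in at least four of five counted steps. The rule's answer for this step is 12.2 kcal/mol, the calculated barrier 13.1 kcal/mol; they part by 0.9 kcal/mol: outside the margin.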